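`Cc1cccc([C:6]#[N+:5][S-:7])c1.OC[C:4]#[CH:1]>>Cc1cccc(-[c:6]2[n:5][s:7][cH:1][c:4]2CO)c1`

`Cc1cccc([C:6]#[N+:5][S-:7])c1.C[C:4]#[CH:1]>>Cc1cccc(-[c:6]2[n:5][s:7][cH:1][c:4]2C)c1`

Read from left to right, both reactions drawn here are of one class: each is a 1,3-dipolar cycloaddition of a nitrile sulfide to an alkyne.

The nitrile sulfide is one and the same molecule in the hydroxymethyl member and the methyl member, `Cc1cccc([C:6]#[N+:5][S-:7])c1`: a benzene ring carries a methyl group and, in the meta position to it, the chain C6-N5-S7, with a triple bond C6-N5, a formal positive charge on N5 and a formal negative charge on S7. The partner in each member is a terminal alkyne, with a triple bond C4-C1; C1 carries a hydrogen and C4 carries a substituent. In both members two new bonds form, C6-C4 and S7-C1, and no bond breaks as drawn. C6-N5 and C4-C1, each triple in the reactants, end up as ring bonds of the product. The one group changed is the substituent on C4: hydroxymethyl in the hydroxymethyl member, methyl in the methyl member. It sits directly on C4, an atom that gains a bond. Each product is a five-membered isothiazole ring: `Cc1cccc(-[c:6]2[n:5][s:7][cH:1][c:4]2CO)c1` from the hydroxymethyl member and `Cc1cccc(-[c:6]2[n:5][s:7][cH:1][c:4]2C)c1` from the methyl member. The ring runs C6, N5, S7, C1, C4 and back to C6, with the aryl group on C6 and the changed group on C4.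

One set of geometries, from B3LYP-D3(BJ)/def2-SVP, serves both kinds of energy, and the harmonic frequencies come from there too; the numbers compared are barriers at B3LYP-D3(BJ)/def2-SVP in the gas phase; no lower barrier is named where the two lie within 1.0 kcal/mol; for either member a barrier is the height above the separated molecules; a free energy here means 298.15 K and an ideal gas at 1 atm for every molecule; at the saddle point the two molecules move as one: of two molecules' translation and rotation only one molecule's is left, and the free energy counts that loss where the electronic energy does not.

In electronic energy one finds a barrier of 7.1 kcal/mol for the hydroxymethyl member and of 10.1 kcal/mol for the methyl member; the gap is 3.0 kcal/mol, and the lower barrier is the hydroxymethyl member's.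

For the hydroxymethyl member the barrier in free energy is 19.3 kcal/mol, for the methyl member it is 21.9 kcal/mol; between the two lies a gap of 2.6 kcal/mol, the hydroxymethyl member being the lower.

With the change of the kind of energy the hydroxymethyl member's barrier moves by +12.2 kcal/mol and the methyl member's by +11.8 kcal/mol; with its sign, as the methyl member's barrier less the hydroxymethyl member's, the gap reads +3.0 kcal/mol and then +2.6 kcal/mol: a move of 0.4 kcal/mol.

Over 343 counted pairs, made of 273 reactions of this class, by size, the median move is 11.8 kcal/mol for a barrier and 0.4 kcal/mol for a gap, and eight gaps of ten move by 1.0 kcal/mol or less; where the gap is called in electronic energy, in 116 pairs, the order holds in free energy in 84, turns in none and is too close to call in 32; this pair is one of those counted.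

With a further pair of the class in view, the gap in electronic energy stands for the gap in free energy, give or take 1.0 kcal/mol in eight cases of ten; a single barrier is another matter: its median move, 11.8 kcal/mol, is at least twice the gap's, 0.4 kcal/mol; these numbers leave aside how near the harmonic treatment comes to the truth.

For this pair the gap's move is 0.4 kcal/mol: within the 1.0 kcal/mol that covers eight cases of ten; and the order stands: the lower barrier is the hydroxymethyl member's in electronic energy and in free energy.

How often such an estimate holds was counted on some computed cases of the class; for further cases it may hold less often.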